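Question: what does the step `N#CC[N:2]=[N+:6]=[N-:7].CCOC(=O)C[C:1]#[CH:4]>>CCOC(=O)C[c:1]1[n:2](CC#N)[n:6][n:7][cH:4]1` do to the atoms and bonds of its two molecules?

The left side holds two molecules. The azide `N#CC[N:2]=[N+:6]=[N-:7]` has a chain of three nitrogens: N2 at one end carries a cyanomethyl group, N6 in the middle bears the formal positive charge, and N7 at the far end bears the formal negative charge and has no substituent. The alkyne `CCOC(=O)C[C:1]#[CH:4]` is terminal: C4 carries a hydrogen, and C1 carries a methylene group that links it to an ethyl ester.

As drawn, from left to right, this step is a 1,3-dipolar cycloaddition of an azide to an alkyne.

The right side holds one molecule, `CCOC(=O)C[c:1]1[n:2](CC#N)[n:6][n:7][cH:4]1`, with a five-membered ring of C1, N2, N6, N7 and C4. Two bonds are new. N2-C1 forms between the two atoms that carry the substituents, and N7-C4 forms between the bare nitrogen end and the hydrogen-bearing carbon. The cyanomethyl group and the ester-bearing methylene group now stand on neighbouring ring atoms, N2 and C1. C1-C4 is a triple bond in the alkyne and a ring bond in the product. The formal charges on N6 and N7 are gone.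

Geometries, harmonic frequencies and energies are all computed at B3LYP-D3(BJ)/def2-SVP in the gas phase; in this class two molecules become one; the two reaction energies told here are taken between the separate, relaxed molecules of the two sides, as the product side's energy less the reactant side's; 298.15 K, every species an ideal gas at 1 atm. This step has an electronic reaction energy of -80.0 kcal/mol; in free energy it stands at -60.2 kcal/mol: a correction of +19.8 kcal/mol. +15.9 kcal/mol is the entropy term by itself: two freely moving molecules have become one, which trades translation and rotation for vibration; the remaining +3.9 kcal/mol of the correction comes from zero-point energy and thermal enthalpy. For the 22,021 computed steps of whatever class in which two molecules become one, the largest with 28 non-hydrogen atoms, around a median of +18.1 kcal/mol, four in five of the corrections lie from +16.1 kcal/mol to +19.7 kcal/mol; so a step of no known class is estimated by its electronic reaction energy plus 18.1 kcal/mol, with 2.0 kcal/mol as the margin. That count is mostly of cycloadditions, though, and a whole class of any kind can lie outside its margin, often at about 15 kcal/mol. Among 427 counted steps of this class the median correction is +18.3 kcal/mol; +16.9 kcal/mol to +19.8 kcal/mol holds four in five; this step lies at the upper end of that range. On a further step of the class the estimate of the reaction energy in free energy is its electronic reaction energy plus 18.3 kcal/mol, give or take 1.5 kcal/mol, that range's farthest reach from its median; a margin here is on the correction alone, not on the reaction energy's own accuracy. On this step, by the count of molecules alone, -80.0 kcal/mol plus 18.1 kcal/mol gives -61.9 kcal/mol, 1.7 kcal/mol from the computed -60.2 kcal/mol: inside the count's margin of 2.0 kcal/mol. Worked with the class's median, -80.0 kcal/mol plus 18.3 kcal/mol comes to -61.7 kcal/mol, 1.5 kcal/mol from the computed -60.2 kcal/mol, inside the class's margin of 1.5 kcal/mol; the nearer estimate is the class's.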